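`C1CC1[N+:1](=[CH2:5])[O-:7].N#CC[N:6]=[CH2:4]`

The bonds to make are C5-C4 and O7-N6, and the reaction as drawn is `C1CC1[N+:1](=[CH2:5])[O-:7].N#CC[N:6]=[CH2:4]>>N#CC[N:6]1[O:7][N:1](C2CC2)[CH2:5][CH2:4]1`. The step drawn here, read from left to right, is a 1,3-dipolar cycloaddition of a nitrone to an imine. This way round is one of two ways in which these two partners could add; calculation alone does not settle which way such partners take in an experiment. The nitrone is `C1CC1[N+:1](=[CH2:5])[O-:7]`. Its N1 carries the formal positive charge, O7 carries the formal negative charge, and N1 is double-bonded to the methylene carbon C5 and also bears a cyclopropyl group. The imine is `N#CC[N:6]=[CH2:4]`. Its nitrogen N6 is double-bonded to the methylene carbon C4 and carries a cyanomethyl group. C5 and C4 each hold two hydrogens and no other substituent. C5-C4 is a new carbon-carbon bond between the two methylene ends, and O7-N6 is a new bond between the nitrone oxygen and the imine nitrogen. C5-N1 drops to a single bond. C4-N6 drops to a single bond. The product is `N#CC[N:6]1[O:7][N:1](C2CC2)[CH2:5][CH2:4]1`, a five-membered ring running N6, O7, N1, C5, C4, with no formal charges. In this ring O7 is bonded to both N1 and N6. The zero of every barrier is the separated molecules; a solvent model enters by single points alone, on the geometries optimised in the gas phase; barriers are told in electronic energy, at B3LYP-D3(BJ)/def2-SVP. This step's barrier stands at 8.2 kcal/mol in the gas phase and at 11.4 kcal/mol in a conductor-like polarizable continuum model of acetonitrile: a change of +3.2 kcal/mol. In the class as counted, 63 steps, the same change of medium shifts the barrier by +3.7 kcal/mol in the median, and by +2.4 kcal/mol to +4.8 kcal/mol in eight of ten; this step is not one of the counted; it lies within that span; most steps with a note of their own were left out of such counts, and so was this one. With a further step of the class in view, the estimate of the barrier in the conductor-like model of acetonitrile is the value in the gas phase plus 3.7 kcal/mol; the margin that goes with the estimate is 1.3 kcal/mol (so far does the span reach from its median); the margin takes up the spread of the shift: how near a continuum model comes to a real solvent is another matter. On the present step 8.2 kcal/mol plus 3.7 kcal/mol comes out at 11.9 kcal/mol; computed in the conductor-like model of acetonitrile, the barrier is 11.4 kcal/mol, a distance of 0.5 kcal/mol, inside the margin; the barrier in the gas phase, left as it is, lies 3.2 kcal/mol from the value computed in the conductor-like model of acetonitrile.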